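`C=[C:9]1[C:5](=O)[NH:7][CH:6]1C`

The bonds to be made and broken in this step all lie among the labelled atoms C5, N7, C6 and C9: `C=[C:9]1[C:5](=O)[NH:7][CH:6]1C>>[H]/[N:7]=[CH:6]/C.C=[C:9]=[C:5]=O`. What is called its class here: steps of two public data sets, computed anew, whose bonds form, break and change in order between the same elements and in the same pattern as this one's. C6-C9 breaks and N7-C5 breaks. C5-C9 rises to a double bond, and C6-N7 rises to a double bond. No bond arises between two atoms that are apart in the reactant, so one molecule gives two. The reactant `C=[C:9]1[C:5](=O)[NH:7][CH:6]1C` is a four-membered lactam, and its ring runs C5, N7, C6, C9 and back to C5. C5 is the carbonyl carbon of the amide group: it bears the oxygen through a double bond and is joined by single bonds to N7 and C9. N7 is the ring nitrogen and bears one hydrogen. C6 is the saturated ring carbon and bears one hydrogen and a methyl group. C9 bears no hydrogen and carries an exocyclic methylene group through a double bond. The two bonds that break stand opposite each other in the ring: N7-C5 is the amide bond, and C6-C9 links the carbon with the methyl group to the carbon with the methylene group. The other two ring bonds, C5-C9 and C6-N7, survive the cleavage and are those that gain order. At the saddle point the reacting atoms form a ring of four atoms. The products are the imine `[H]/[N:7]=[CH:6]/C`, in which N7 keeps its hydrogen and C6 keeps its hydrogen and methyl group, and `C=[C:9]=[C:5]=O`, an open chain of three consecutive double bonds that runs from the methylene carbon through C9 and C5 to the oxygen.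

Counted from the minimum at the reactant end of the path: electronic energies, gas phase, geometries from B3LYP-D3(BJ)/def2-SVP throughout. This step's barrier reads 74.7 kcal/mol at M06-2X/def2-TZVP and 75.5 kcal/mol at ωB97M-V/def2-TZVP, a move by +0.8 kcal/mol. That move has a median of +0.6 kcal/mol in its class (85 steps computed alike) and runs from -0.3 kcal/mol to +1.7 kcal/mol in eight of ten: this step lies inside that span. Add the class's median to a barrier at M06-2X/def2-TZVP: in eight of ten or more of these steps the sum lay within 1.1 kcal/mol of the barrier at ωB97M-V/def2-TZVP; on a next step of the class allow for as much. For this step too the sum came within the allowance: 75.3 kcal/mol, 0.2 kcal/mol from its barrier at ωB97M-V/def2-TZVP; taken as it is, the barrier at M06-2X/def2-TZVP misses that at ωB97M-V/def2-TZVP by 0.8 kcal/mol; this step is itself among the 85 steps counted.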